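`COC(=O)Cc1ccc(-[c:9]2[n:1][n:5][n:3](C)[n:6]2)o1`

Start with what sits on the atoms that react: C9 carries a furan ring, bonded through a furan carbon next to the ring oxygen, and N3 carries a methyl group. The step as drawn is `COC(=O)Cc1ccc(-[c:9]2[n:1][n:5][n:3](C)[n:6]2)o1>>COC(=O)Cc1ccc([C:9]#[N+:6][N-:3]C)o1.[N:1]#[N:5]`. The step drawn here, read from left to right, is a loss of dinitrogen from a 2-substituted tetrazole to a nitrile imine.

The reactant, `COC(=O)Cc1ccc(-[c:9]2[n:1][n:5][n:3](C)[n:6]2)o1`, holds a five-membered ring of one carbon and four nitrogens, with the atoms in the order C9, N1, N5, N3, N6. N1, N5 and N6 bear no substituent. The other furan carbon next to the ring oxygen bears a methylene group, and that methylene is joined to the carbonyl carbon of a methyl ester.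

Two ring bonds break: C9-N1 and N3-N5. N1 and N5 leave as a molecule of dinitrogen, `[N:1]#[N:5]`, with N5-N1 drawn as a triple bond. What remains of the ring is the open chain of the other product, `C[N-:3][N+:6]#[C:9]c1ccc(CC(=O)OC)o1`. In that chain, C9 has two neighbours, the furan carbon and N6, and C9-N6 is drawn as a triple bond. N6-N3 is drawn as a single bond, with a formal plus charge on N6 and a formal minus charge on N3. The reactant as drawn has no formal charges.

Every barrier is taken from the reactant at its lowest located minimum; every structure stays as optimised in the gas phase; a solvent model changes the energy alone; every barrier here is an electronic energy at B3LYP-D3(BJ)/def2-SVP. This step's barrier stands at 47.7 kcal/mol in a conductor-like polarizable continuum model of acetonitrile and at 48.7 kcal/mol in the SMD (solvation model based on density) continuum model of acetonitrile: the change of model shifts the barrier by +1.0 kcal/mol. In the class as counted, 274 steps, the barrier shifts by a median of +1.1 kcal/mol, in eight of ten steps by +0.7 kcal/mol to +1.3 kcal/mol; this step, itself counted, lies within that span. With a further step of the class in view, the barrier in the conductor-like model of acetonitrile plus 1.1 kcal/mol serves as the estimate of the one in the SMD model of acetonitrile; the margin on that is 0.4 kcal/mol, the farthest that the span runs from its median; what the margin covers is the shift's spread among the counted steps, not a model's error. Worked through for this step, 47.7 kcal/mol plus 1.1 kcal/mol equals 48.8 kcal/mol; the calculation in the SMD model of acetonitrile gives 48.7 kcal/mol, a distance of 0.1 kcal/mol, inside the margin; without the 1.1 kcal/mol of the rule the gap is 1.0 kcal/mol.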